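Methanol, `CO`, and the amidine `[H]/N=C(\C)N` are set to combine in one step into `CON[C@@H](C)N`, written with labels as `C[OH:8].[H]/[N:5]=[C:2](\C)N>>C[O:8][NH:5][C@@H:2](C)N`. How high is the barrier of this step, and what is its reaction energy? On the convention of the answer: what follows is electronic energy at B3LYP-D3/TZVP in the gas phase wherever nothing else is named, with each barrier counted from the separate reactants, each as the data set optimised it on its own. The RGD1 data set reports no path followed from this saddle point at a DFT level; it assigned the saddle point to this reaction with a trained classifier; the energies, at B3LYP-D3/TZVP, are the set's own, and the bond orders and charges are ours, at B3LYP-D3(BJ)/def2-SVP on the set's geometries.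

Begin with the drawn structures. In methanol O8 carries H8 and a methyl group. In the amidine C2 is double-bonded to N5 and also carries a methyl group and an amino group. In the product O8 sits on N5 and the former H8 sits on C2. So O8-H8 breaks, H8-C2 forms, O8-N5 forms, and C2-N5 drops to a single bond. The four reacting atoms O8, H8, C2 and N5 make a ring of four atoms at the transition state. This is an addition of the oxygen-hydrogen bond across the carbon-nitrogen double bond, with oxygen going to nitrogen and hydrogen going to carbon.

How high should the barrier be? The forecaster reasoned that the hydrogen would have to arrive at carbon with hydride-like character from an oxygen that should be a poor donor of it. It reasoned that the oxygen would have to bond to a nitrogen that should itself be rich in electrons. The forecaster thought that the amino group would make C2 a reluctant acceptor, and that the product would give up the delocalisation of the amidine. The forecaster argued that a ring of four atoms would force poor directions of attack. From all this a high barrier was expected.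

The calculation gives a barrier of 87.5 kcal/mol in electronic energy at B3LYP-D3/TZVP in the gas phase (above the separate reactants, each as the data set optimised it on its own). On the height of the barrier: the blind forecast of 62.0 kcal/mol for the barrier in electronic energy at B3LYP-D3/TZVP in the gas phase (above the separate reactants, each as the data set optimised it on its own) was 25.5 kcal/mol too low.

Next, the two sides. The calculation gives a reaction energy in electronic energy at B3LYP-D3/TZVP in the gas phase (between the molecules of the two sides, each as the data set optimised it on its own) that comes to 30.5 kcal/mol. For the way back it gives a reverse barrier of 57.1 kcal/mol in electronic energy at B3LYP-D3/TZVP in the gas phase (above the product as the data set optimised it on its own).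

What does the ring look like at the saddle point? The forecaster expected the hydrogen transfer to be somewhat past its middle, since it thought carbon would be slow to accept the hydrogen. The forecaster pictured the bond between oxygen and nitrogen as the longer one, since it thought this bond could develop only once the double bond had given up its pi character.

The calculated saddle point shows 1.22 Å for H8-C2 and 2.06 Å for O8-N5 and 1.51 Å for O8-H8 at the transition state. On the new bond to carbon: the forecast of 1.45 Å for H8-C2 was 0.23 Å too long. On the new bond to nitrogen: the forecast of 1.85 Å for O8-N5 was 0.21 Å too short.

Distances alone do not say how much bonding there is, and bond orders help here: by bond order is meant the Wiberg bond order in the IAO basis, by charge the IAO charge, at B3LYP-D3(BJ)/def2-SVP on the data set's geometries. The hydrogen is held by an H8-C2 bond order of 0.58 at the transition state and an O8-H8 bond order of 0.29. On the hydrogen transfer: at the transition state, O8-H8 and H8-C2 are about equally far along. The calculation also gives an O8-N5 bond order of 0.53 at the transition state and a C2-N5 bond order of 1.28. Over the whole ring, the three forming and breaking bonds have made 62% of their change in bond order on average, and the saddle point is late. The calculation gives a synchronicity of 0.95 at the transition state. The charges come out as 0.23 e on H8 at the transition state, -0.49 e on O8 and -0.27 e on N5. The positive charge on H8 does not bear out the hydride-like character that the forecaster expected.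

Answer: a barrier of 87.5 kcal/mol in electronic energy at B3LYP-D3/TZVP in the gas phase (above the separate reactants, each as the data set optimised it on its own); a reaction energy of 30.5 kcal/mol in electronic energy at B3LYP-D3/TZVP in the gas phase (between the molecules of the two sides, each as the data set optimised it on its own).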